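`CCOC(=O)c1cc[c:3]([N:8]=[N+:9]=[N-:2])[n:4]c1`

On this pyridine ring the azide group sits on C3, and the ring nitrogen N4 stands right beside it. The step as drawn is `CCOC(=O)c1cc[c:3]([N:8]=[N+:9]=[N-:2])[n:4]c1>>CCOC(=O)c1cc[c:3]2[n:8][n:9][n:2][n:4]2c1`. The step drawn here, read from left to right, is an azide-tetrazole ring closure.

The reactant is the ethyl ester of a pyridine carboxylic acid with an azide on the ring. C3 has three neighbours: N4, a ring carbon bearing a hydrogen, and N8, the azide nitrogen. The azide is an open chain of three nitrogens, N8, N9 and N2, drawn with a formal plus charge on the central N9 and a formal minus charge on the end atom N2. N4 is bonded to two ring atoms, C3 and a ring carbon bearing a hydrogen, and carries no substituent and no formal charge. The ester group stands on the ring carbon para to C3, with one ring carbon between that position and N4.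

The end of the azide chain, N2, and the ring nitrogen N4 are the two atoms that must link up. N4-N2 is the one bond that forms, and no bond breaks as drawn. C3-N8 gains double-bond character. N9-N2, drawn as a double bond in the azide, ends up inside the new ring. The product has a new five-membered ring of C3, N8, N9, N2 and N4, four nitrogens and one carbon, and it shares C3 and N4 with the six-membered ring. N4 now bears three ring bonds, to C3, to its ring carbon and to N2, and the drawn product carries no formal charges.

Gas phase, electronic energies, barriers from the reactant at its lowest located minimum; the geometries come from B3LYP-D3(BJ)/def2-SVP. 21.2 kcal/mol at B3LYP/def2-SVP, 20.5 kcal/mol at B3LYP-D3(BJ)/def2-SVP: this step's barrier moves by -0.7 kcal/mol between the two. In its class, 355 steps computed alike, the same change comes to -0.6 kcal/mol in the median and to between -1.0 kcal/mol and -0.5 kcal/mol in eight of ten: this step lies inside that span. Add the class's median to a barrier at B3LYP/def2-SVP: in eight of ten or more of these steps the sum lay within 0.4 kcal/mol of the barrier at B3LYP-D3(BJ)/def2-SVP; on a next step of the class allow for as much. For this step too the sum came within the allowance: 20.6 kcal/mol, 0.1 kcal/mol from its barrier at B3LYP-D3(BJ)/def2-SVP.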